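`CC(C)(C)[C:7](=[CH2:3])[CH-:9][N+:5](C)=[CH2:6]`

Student: Can you walk me through this step, and tell me how far its reaction energy gets corrected?

Tutor: A tert-butyl group sits on C7 and a methyl group on N5 in the reaction as drawn: `CC(C)(C)[C:7](=[CH2:3])[CH-:9][N+:5](C)=[CH2:6]>>CC(C)(C)[C:7]1=[CH:9][N:5](C)[CH2:6][CH2:3]1`. As drawn, from left to right, this step is a 1,5-electrocyclisation of a C-vinyl azomethine ylide. The reactant is an open chain of five atoms, C3, C7, C9, N5 and C6, and it carries two formal charges: a minus on C9 and a plus on N5. Both ends of that chain are methylene ends, with C3 joined to C7 by a double bond and C6 joined to N5 by a double bond. Neither methylene end carries a substituent. The product, `C[N:5]1[CH:9]=[C:7](C(C)(C)C)[CH2:3][CH2:6]1`, is a five-membered ring with one nitrogen in it. The one new bond is C6-C3: it forms between the two methylene ends and closes the ring. No pair of atoms loses its bond outright. C7-C3 drops to a single bond, N5-C6 drops to a single bond, and C9-C7 rises to a double bond. The formal charges on C9 and N5 are gone on the product side.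

The geometries, the harmonic frequencies and the energies all come from one level, B3LYP-D3(BJ)/def2-SVP in the gas phase; throughout this class one molecule becomes another; for both reaction energies the reactant side's energy is taken off the product side's: a difference between the reactant and the product, each at its lowest located minimum; free energies are for ideal gases at 298.15 K, each species at 1 atm. The correction of this step is +2.6 kcal/mol: its reaction energy is -41.7 kcal/mol in electronic energy and -39.1 kcal/mol in free energy. +1.6 kcal/mol is the entropy term by itself: with the count of molecules unchanged, translation carries over and rotation nearly so; the remaining +1.0 kcal/mol of the correction comes from zero-point energy and thermal enthalpy. Class aside, over 14,077 computed steps in which one molecule becomes another, none larger than 26 non-hydrogen atoms, the corrections have their median at 0.0 kcal/mol; -1.7 kcal/mol to +2.8 kcal/mol holds four in five; where no class is known, nothing is added to the electronic reaction energy; keep a margin of 2.8 kcal/mol. Among 124 counted steps of this class the median correction is +2.7 kcal/mol; +2.1 kcal/mol to +3.2 kcal/mol holds four in five; this step's own correction lies inside that range. The class's rule gives a further step's reaction energy in free energy as its electronic reaction energy plus 2.7 kcal/mol, give or take 0.6 kcal/mol (how far that range reaches from its median); a margin here is on the correction alone, not on the reaction energy's own accuracy. On this step the coarser rule adds nothing: -41.7 kcal/mol against -39.1 kcal/mol computed, 2.6 kcal/mol apart, inside the coarser rule's margin of 2.8 kcal/mol. The class's rule yields -41.7 kcal/mol plus 2.7 kcal/mol, that is -39.0 kcal/mol, and leaves 0.1 kcal/mol to the computed -39.1 kcal/mol: inside the class's margin of 0.6 kcal/mol; the nearer estimate is the class's.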